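Which groups sit on or next to the reacting atoms of `FC(F)(F)c1ccc([N:9]=[N+:2]=[N-:8])cc1.C=CC[CH:1]=[CH2:3]>>C=CC[C@H:1]1[N:8]=[N:2][N:9](c2ccc(C(F)(F)F)cc2)[CH2:3]1`? In the azide, N9 carries the benzene ring, and the trifluoromethyl group stands on the ring carbon opposite. N2 is the central nitrogen, bonded to N9 and N8. N8 is the terminal nitrogen and bears no other group. The drawing puts a positive formal charge on N2 and a negative one on N8. In the diene, C3 is a methylene end with two hydrogens. C1 carries one hydrogen and a methylene group, and that methylene group leads on to a second double bond, which bears no label and is drawn unchanged in the product.

Which new bonds does the product demand? As drawn, N9 is bonded to C3 and N8 to C1, so N9-C3 forms and N8-C1 forms. The aryl-bearing nitrogen thus ends up on the methylene end, and the terminal nitrogen on the carbon with the allyl group. The drawn product has a five-membered ring, running C1, N8, N2, N9, C3 and back to C1.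

What becomes of the bonds already there? C3-C1 drops to a single bond, and N9-N2 drops to a single bond. N8-N2 is drawn as a double bond on both sides of the arrow. The product is drawn with no formal charges, and C1 has become a stereocentre, bearing a hydrogen, the allyl group, C3 and N8.

How high is the barrier to this addition?

Each number in a solvent rests on single points at the gas-phase geometries, in electronic energy at B3LYP-D3(BJ)/def2-SVP, and is set against the gas phase; the barrier is counted from the complex of the two partners; up to 0.5 kcal/mol counts as about the same. The calculation gives this addition a barrier of 18.8 kcal/mol in the gas phase.

At the saddle point the reacting atoms C1, N8, N2, N9 and C3 form a ring of five atoms. In acetonitrile the conductor-like model raises the barrier by 0.8 kcal/mol and SMD lowers it by 0.6 kcal/mol. In toluene the conductor-like model raises the barrier by 0.4 kcal/mol and SMD lowers it by 1.6 kcal/mol: the first counts as about the same as in the gas phase. In the conductor-like model the barrier comes out about the same in acetonitrile and in toluene: 0.4 kcal/mol apart.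

Which atoms of the structures take part in the step? By charge is meant the IAO charge. The labelled atoms are the azide nitrogens N9, N2 and N8 and the carbons C1 and C3 of the reacting double bond; at them N9-C3 and N8-C1 form, while N9-N2 and C3-C1 drop to single bonds. At the transition state the labelled atoms bear 0.31 e less charge, signs aside, than at the reactant end of the path. Of every 100 steps computed alike whose labelled atoms bear over 0.10 e less charge, signs aside, at the transition state, acetonitrile in the conductor-like model lowers the barrier in 31, leaves it about the same in 36 and raises it in 33: this step is one of the 33 with the higher barrier; in SMD acetonitrile lowers this step's barrier.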